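`COC(=O)[C:6]1=[CH:7][CH:1]=[CH:8]C1.C[CH:5]=[O:3]>>COC(=O)[C@:6]12C[C@H:8]([CH:1]=[CH:7]1)[C@H:5](C)[O:3]2`

`C[C:6]1=[CH:7][CH:1]=[CH:8]C1.C[CH:5]=[O:3]>>C[C@@:6]12C[C@@H:8]([CH:1]=[CH:7]1)[C@@H:5](C)[O:3]2`

The pair shown is made of two reactions of a single class: from left to right as drawn, a hetero-Diels-Alder reaction of a diene with a heterodienophile each time.

The methoxycarbonyl member has a methoxycarbonyl group on C6 where the methyl member has a methyl group, and that is the one change between the two. On the left-hand side of each reaction stand two molecules: a cyclopentadiene ring bearing this group, with its double bonds C7-C6 and C8-C1, and acetaldehyde, with its double bond C5-O3. On the right-hand side stands one bicyclic molecule. It has two bonds that the left-hand side lacks: C8-C5 and C6-O3. C7-C6, C8-C1 and C5-O3 each drops to a single bond, and C1-C7, single on the left, rises to a double bond. The new six-membered ring runs through C6, C7, C1, C8, C5 and O3, and the methylene carbon of the old ring now bridges C6 and C8. The changed group sits directly on C6, an atom whose bonds change. On the left-hand side C6 is a carbon of the double bond C7-C6; on the right-hand side the group shares C6 with the new bond to O3.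

Two reaction energies within 1.0 kcal/mol of each other are too close to call; otherwise the more negative one is named as the lower; right-hand side less left-hand side, taken between the separate, relaxed molecules of the two sides: that is either member's reaction energy; structures are not part of the comparison: reactants and products are those of B3LYP-D3(BJ)/def2-SVP, and so are the harmonic frequencies; neither the level nor the medium changes: each number is a reaction energy at B3LYP-D3(BJ)/def2-SVP in the gas phase; in the free energies the temperature is 298.15 K and each molecule is an ideal gas at 1 atm; both reactions join two molecules into one; the entropy lost with the free motion of two molecules enters only the free energy, with a plus sign.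

The methoxycarbonyl member has a reaction energy of -2.1 kcal/mol in electronic energy, the methyl member one of -10.1 kcal/mol: a difference of 8.0 kcal/mol, and the methyl member lies lower.

The reaction energies in free energy are 16.3 kcal/mol (the methoxycarbonyl member) and 9.1 kcal/mol (the methyl member); the methyl member's reaction energy is the lower of the two, by 7.2 kcal/mol.

Subtracting the methoxycarbonyl member's reaction energy from the methyl member's gives the energy of a formal exchange: the methyl member's reaction forwards, the methoxycarbonyl member's backwards.

On going from electronic energy to free energy the reaction energy of the methoxycarbonyl member shifts by +18.4 kcal/mol, the one of the methyl member by +19.2 kcal/mol; the difference was -8.0 kcal/mol and becomes -7.2 kcal/mol: a change of 0.8 kcal/mol.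

From 470 reactions of this class 479 pairs were formed and counted: the median shift of a reaction energy is 18.9 kcal/mol in size, the median change of a difference 0.3 kcal/mol; eight in ten differences change by 0.7 kcal/mol or less; for the 337 pairs that can be ranked in electronic energy, the ranking in free energy is the same in 317, reversed in none and too close to call in 20; this pair was itself counted.

Looking ahead to the next pair of this class, the difference in electronic energy is kept as the estimate in free energy, with 0.7 kcal/mol either way covering eight cases out of ten; in 317 of the 337 ranked pairs the lower member stays the same; the 0.3 kcal/mol of a difference compares with 18.9 kcal/mol for a reaction energy on its own: at least double; what is measured is the change of the kind of energy, not the error of the harmonic treatment.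

This pair: a change of 0.8 kcal/mol in the difference, outside the 0.7 kcal/mol that covers eight pairs in ten; the ranking is the same both times: the methyl member lies lower in electronic energy and in free energy.

How often such an estimate holds was counted on some computed cases of the class; for further cases it may hold less often.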